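The 4-cyanophenyl member is drawn as `N#Cc1ccc([CH2:8][CH2:1][O:7][CH:3]=[O:4])cc1>>N#Cc1ccc([CH:8]=[CH2:1])cc1.[O:7]=[CH:3][OH:4]`, and the (trimethylsilyl)methyl member as `C[Si](C)(C)C[CH2:8][CH2:1][O:7][CH:3]=[O:4]>>C[Si](C)(C)C[CH:8]=[CH2:1].[O:7]=[CH:3][OH:4]`. One class holds both reactions shown: taken from left to right as drawn, either one is an ester pyrolysis (syn elimination of an acid from a carboxylic or carbonic ester). The single change between the two structures is the group on C8: a 4-cyanophenyl ring in the 4-cyanophenyl member, a (trimethylsilyl)methyl group in the (trimethylsilyl)methyl member. The left-hand side of each reaction holds one molecule, a formate ester in which C8 carries H8 and is bonded to C1, C1 to O7, O7 to C3, and C3 to O4 by a double bond. The right-hand side holds two molecules, an alkene and formic acid. In both reactions the new bond is H8-O4, while H8-C8 and C1-O7 are gone. C8-C1 rises to a double bond, O7-C3 rises to a double bond, and C3-O4 drops to a single bond. On each side the varied group stands directly on C8, an atom whose bonds change. In the 4-cyanophenyl member a ring carbon is bonded to C8, and the cyano group stands across the ring from that carbon. In the (trimethylsilyl)methyl member a methylene carbon is bonded to C8, and the silicon atom is bonded to that methylene carbon. Lower means further towards the negative; at 1.0 kcal/mol or less apart, two reaction energies are too close to call; either member's reaction energy is a difference between the separate, relaxed molecules of the two sides: right-hand side less left-hand side; the same structures, optimised at B3LYP-D3(BJ)/def2-SVP, are used for both kinds of energy, and the harmonic frequencies come from that level; the level B3LYP-D3(BJ)/def2-SVP and the gas phase are common to the four reaction energies; in the free energies the temperature is 298.15 K and each molecule is an ideal gas at 1 atm; two product molecules have more free motion than the one reactant had, and only the free energy counts that gain of entropy. For the reaction energy in electronic energy the calculation returns 17.4 kcal/mol for the 4-cyanophenyl member and 19.1 kcal/mol for the (trimethylsilyl)methyl member; the two differ by 1.7 kcal/mol, with the 4-cyanophenyl member the lower. In free energy the 4-cyanophenyl member shows a reaction energy of 2.7 kcal/mol, the (trimethylsilyl)methyl member one of 3.0 kcal/mol; the two differ by 0.3 kcal/mol: too close to call. Run the (trimethylsilyl)methyl member's reaction forwards and the 4-cyanophenyl member's backwards, on paper: the energy of that exchange is the (trimethylsilyl)methyl member's reaction energy less the 4-cyanophenyl member's. The step from electronic energy to free energy changes the reaction energy of the 4-cyanophenyl member by -14.7 kcal/mol and that of the (trimethylsilyl)methyl member by -16.1 kcal/mol; with its sign, the difference is +1.7 kcal/mol before and +0.3 kcal/mol after the change, 1.4 kcal/mol apart. The count for this class covers 156 pairs built from 168 reactions: a pair's difference changes by a median of 0.5 kcal/mol, against 14.8 kcal/mol for a reaction energy alone, both as sizes; in eight pairs out of ten the change is 1.0 kcal/mol or less; ranking is possible in electronic energy for 87 pairs: in free energy the ranking comes out the same in 72, opposite in none, too close to call in 15; this pair is part of that count. If a further pair from the class is to be judged, estimate the difference in free energy by the one in electronic energy; eight times out of ten the two lie within 1.0 kcal/mol; the lower member stays the lower in 72 of 87 pairs that can be ranked; the 0.5 kcal/mol of a difference compares with 14.8 kcal/mol for a reaction energy on its own: at least double; the counts compare one setting with the other and give no verdict on the harmonic treatment. In this pair the difference changes by 1.4 kcal/mol, outside the rule's 1.0 kcal/mol; and a ranking is possible in electronic energy (the 4-cyanophenyl member lower) but not in free energy.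

How often such an estimate holds was counted on some computed cases of the class; for further cases it may hold less often.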